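Given the reaction `c12ncn(c2ncnc1N)[C@@H]1O[C@@H]([C@H]([C@H]1O)O)CN(C(C)(C)[C:6]#[CH:4])CC[C@@H](C(O)=O)N.C1C([N:2]=[N+:8]=[N-:7])CCCC1>>Nc1c2c(ncn1)n([C@H]1[C@H](O)[C@@H]([C@@H](CN(C(C)([c:6]3[n:2]([n:8][n:7][cH:4]3)C3CCCCC3)C)CC[C@@H](C(=O)O)N)O1)O)cn2`, how high is the barrier and how long are the two forming bonds at the transition state?

The forecaster thought that the two molecules would react thermally without a catalyst and that both new bonds would form in one step. The forecaster had the drawings, the bonds that change, the method and what was asked, and no number. In the drawn reactants, N2 carries the cyclohexyl ring and N7 is the terminal azide nitrogen. C4 is the terminal alkyne carbon with its hydrogen, and C6 is joined to a carbon that bears two methyl groups and the tertiary amine nitrogen. The bonds that form are C4-N7 and C6-N2. The product holds a five-membered triazole ring with the cyclohexyl ring on one of its nitrogens.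

The forecaster reasoned that partners of this plain kind would react sluggishly. It argued that both partners would have to bend substantially before much bonding was repaid. It thought the azide would have to lose its linear form as well. It reasoned that dispersion stabilisation of the associated pair should add a little to the barrier. The forecaster expected the cyclohexyl group on N2 and the quaternary centre on C6 to be pushed toward each other as the ring closed. It judged that this contact would add a further cost to the barrier. The forecaster pictured both forming bonds at lengths typical of the class. It expected C4-N7 at the unhindered terminal carbon to be the shorter forming bond at the transition state. The forecaster reasoned that C6-N2 should be the longer one because the two large groups would resist close approach.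

Now to the calculation. In kind, the step is a cycloaddition of an azide to a terminal alkyne that gives the 1,5-triazole. The origin of both energies and geometries is OrbMol v2, which is a neural network potential. The potential was trained to match ωB97M-V/def2-TZVPD. Energies and geometries both carry a correction from a small network trained on similar steps at the potential's target DFT level. Counting starts at the complex of the two partners, with gas-phase electronic energy.

On the height of the step, the computation returns an activation barrier of 28.0 kcal/mol. The blind forecast of 27.0 kcal/mol for the barrier lies 1.0 kcal/mol under the calculated value. The whole step comes with a -64.3 kcal/mol reaction energy from one end of the path to the other. The start is one located arrangement of the partners, in one conformer, which need not be the lowest.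

The geometry of the saddle point comes next, with the bonding in it. GFN2-xTB supplied charges and Wiberg bond orders. The two new bonds show a C4-N7 bond order of 0.29 at the saddle point and a C6-N2 bond order of 0.23. The alkyne unit has a C4-C6 bond order of 2.58. The azide unit has an N2-N8 bond order of 1.51 and an N8-N7 bond order of 2.02.

For scale, the product has C4-N7 of length 1.35 Å at the product end and a C6-N2 distance of 1.36 Å at the product end. The computed saddle point has C4-N7 measuring 2.11 Å. The guess of 2.08 Å for C4-N7 is 0.03 Å shorter than the calculated value. The other new bond, in that same structure, shows C6-N2 measuring 2.17 Å at the saddle point. The guess of 2.32 Å for C6-N2 is 0.15 Å longer than the calculated value.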